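Question: when `C#[N+][NH-]` adds to `C=CCOC`, what barrier does each of the two orientations have, and what do their transition states look like?

The labelled nitrile imine is `[CH:2]#[N+:1][NH-:6]`. Its two ends are C2, a carbon with one hydrogen, and N6, a nitrogen with one hydrogen and the formal negative charge. N1 stands between them and carries the formal positive charge. The alkene is `COC[CH:9]=[CH2:4]`. Its double bond joins C9, which bears the methoxymethyl group, to C4, a bare methylene end. The oxygen of that group is separated from C9 by one methylene carbon, and no bond to that oxygen changes.

Each end of the alkene can meet each end of the nitrile imine, and this gives two paths. On the substituted carbon at carbon path, two bonds form, C2-C9 and N6-C4: `[CH:2]#[N+:1][NH-:6].COC[CH:9]=[CH2:4]>>COC[C@H:9]1[CH:2]=[N:1][NH:6][CH2:4]1`. The drawn product is `COC[C@H:9]1[CH:2]=[N:1][NH:6][CH2:4]1`, a ring of five atoms in which C9 stands between C2 and C4. The methoxymethyl group is then on the ring carbon bonded to C2. On the substituted carbon at nitrogen path, the two bonds that form are C2-C4 and N6-C9: `[CH:2]#[N+:1][NH-:6].COC[CH:9]=[CH2:4]>>COC[C@H:9]1[NH:6][N:1]=[CH:2][CH2:4]1`. The drawn product here is `COC[C@@H:9]1[CH2:4][CH:2]=[N:1][NH:6]1`, where C9 stands between N6 and C4. On both paths C9-C4 drops to a single bond and N1-C2 drops to a double bond, and the reacting atoms form a ring of five atoms at the transition state.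

From these structures the forecaster reasoned that the filled frontier orbital of the nitrile imine would be weighted on C2. It expected that the frontier orbitals of the alkene would lean toward C4. The forecaster concluded that the best overlap would pair C2 with C4 and N6 with C9. The forecaster thought that the forming carbon-carbon bond would be the more demanding one, and it argued that C9 on that bond would bring the methoxymethyl group close to the hydrogen on C2. It judged that a bond from C9 to N6 would cost little. The forecaster expected that the substituted carbon at nitrogen path would have the lower barrier.

What follows is electronic energy at ωB97M-V/def2-TZVP on geometries from B3LYP-D3(BJ)/def2-SVP in the gas phase wherever nothing else is named, with each barrier counted from the separated molecules. The blind forecast that the substituted carbon at nitrogen path would have the lower barrier does not hold: the barrier in electronic energy above the separated molecules at ωB97M-V/def2-TZVP//B3LYP-D3(BJ)/def2-SVP in the gas phase on the substituted carbon at carbon path, 6.7 kcal/mol, and that on the substituted carbon at nitrogen path, 7.1 kcal/mol, are about the same.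

With the barriers named, the two transition states come next. By bond order is meant the Wiberg bond order in the IAO basis, by charge the IAO charge, at B3LYP-D3(BJ)/def2-SVP. The transition state is early in both paths. The question to ask of each transition state is how far its two new bonds have come. Bond by bond, C2-C9 has made 26% of its change in bond order at the transition state of the substituted carbon at carbon path, and N6-C4 has made 24% of its change in bond order. C2-C9 and N6-C4 are about equally far along at the transition state of the substituted carbon at carbon path. Turning to the other orientation, C2-C4 has made 26% of its change in bond order at the transition state of the substituted carbon at nitrogen path, and N6-C9 has made 21% of its change in bond order. At the transition state of the substituted carbon at nitrogen path, C2-C4 and N6-C9 are about equally far along.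

The gap between the barriers comes next. Set side by side, the barrier in electronic energy above the separated molecules at ωB97M-V/def2-TZVP//B3LYP-D3(BJ)/def2-SVP in the gas phase of the substituted carbon at nitrogen path and that of the substituted carbon at carbon path lie 0.4 kcal/mol apart, which counts as about the same. The substituted carbon at carbon path and the substituted carbon at nitrogen path lie too close to name a winner.

Now the charges on the reacting atoms. The two paths are about the same in the charge on C2 and the charge on N6, all at the transition state. On the alkene carbons, the calculation has a charge of -0.15 e on C9 at the transition state of the substituted carbon at carbon path and a charge of -0.28 e on C4. The corresponding pair is a charge of -0.30 e on C4 at the transition state of the substituted carbon at nitrogen path and a charge of -0.14 e on C9.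

The two drawn products remain. For these, the reaction energy in electronic energy between the separate, relaxed molecules of the two sides at ωB97M-V/def2-TZVP//B3LYP-D3(BJ)/def2-SVP in the gas phase on the substituted carbon at nitrogen path, -70.8 kcal/mol, is lower than that on the substituted carbon at carbon path, -67.9 kcal/mol. As a second reading of the barriers, the barrier in electronic energy above the separated molecules at B3LYP-D3(BJ)/def2-SVP in the gas phase on the substituted carbon at carbon path, 3.6 kcal/mol, and that on the substituted carbon at nitrogen path, 3.8 kcal/mol, are about the same.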